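Study notes, structures to begin with: `[CH:8]#[N+:9][S-:2].CO[C:5]1=[CH:3]CCC1=O>>CO[C@:5]12C(=O)CC[C@H:3]1[S:2][N:9]=[CH:8]2`. In the small molecule, C8 carries one hydrogen and is triple-bonded to N9, and N9 holds S2 at the far end. N9 is drawn with a plus charge and S2 with a minus. In the five-membered ring of the other molecule, C5 carries the methoxy group and is bonded to the ketone carbon. C3 carries one hydrogen and is double-bonded to C5. Two bonds form, C8-C5 and S2-C3. C5-C3 drops to a single bond, and C8-N9 goes from triple to double as drawn. The product has a new five-membered ring fused onto the old one.

As drawn, from left to right, this step is a 1,3-dipolar cycloaddition of a nitrile sulfide to an alkene.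

The forecaster reasoned that the carbon end of the dipole would favour the beta carbon C3. It thought the drawn bond at C5 would cost something at that oxygen-bearing carbon. It expected a transition state somewhat later and higher than for a simple terminal alkene. Large, soft sulfur should bond easily to C3 and keep the barrier from climbing too far. The forecaster thought the weak nitrogen-sulfur linkage would also make the dipole a reactive partner. For the reaction energy, the forecaster reasoned that two new sigma bonds replacing two pi bonds would make the step run downhill. It expected the dipole's loss of charge separation to help as well. The fused product with its quaternary carbon should give a little of that back, and the remaining carbon-nitrogen double bond next to sulfur should help.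

Now for the energies. Unless something else is named, an energy here is an electronic energy at ωB97M-V/def2-TZVP on geometries from B3LYP-D3(BJ)/def2-SVP in the gas phase, and a barrier is counted from the separated molecules. In the calculation, the step has an 11.8 kcal/mol barrier in electronic energy above the separated molecules at ωB97M-V/def2-TZVP//B3LYP-D3(BJ)/def2-SVP in the gas phase. The blind forecast of 17.0 kcal/mol for the barrier in electronic energy above the separated molecules at ωB97M-V/def2-TZVP//B3LYP-D3(BJ)/def2-SVP in the gas phase was 5.2 kcal/mol too high.

Zero-point energy is the vibrational energy a molecule keeps even in its lowest vibrational state. Next on the ladder is a 12.8 kcal/mol barrier in electronic energy with zero-point energy above the separated molecules at ωB97M-V/def2-TZVP//B3LYP-D3(BJ)/def2-SVP in the gas phase. The enthalpy rung is a 12.0 kcal/mol barrier in enthalpy above the separated molecules at ωB97M-V/def2-TZVP//B3LYP-D3(BJ)/def2-SVP in the gas phase. Going from electronic energy to enthalpy at B3LYP-D3(BJ)/def2-SVP in the gas phase moves the barrier, counted from the separated molecules, by 0.3 kcal/mol, which counts as about the same. Free energy comes in with a 23.9 kcal/mol barrier in free energy (harmonic, 1 atm) above the separated molecules at ωB97M-V/def2-TZVP//B3LYP-D3(BJ)/def2-SVP in the gas phase. Going from electronic energy to free energy (harmonic, 1 atm) at B3LYP-D3(BJ)/def2-SVP in the gas phase raises the barrier, counted from the separated molecules, by 12.2 kcal/mol. The Grimme treatment of the low modes gives a 24.4 kcal/mol barrier in free energy (low modes after Grimme, 1 atm) above the separated molecules at ωB97M-V/def2-TZVP//B3LYP-D3(BJ)/def2-SVP in the gas phase. Changing the standard state, the harmonic treatment gives a 22.0 kcal/mol barrier in free energy (harmonic, 1 M) above the separated molecules at ωB97M-V/def2-TZVP//B3LYP-D3(BJ)/def2-SVP in the gas phase. The same change in the Grimme treatment gives a 22.5 kcal/mol barrier in free energy (low modes after Grimme, 1 M) above the separated molecules at ωB97M-V/def2-TZVP//B3LYP-D3(BJ)/def2-SVP in the gas phase.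

Now where the step leads. The path gives a -37.4 kcal/mol reaction energy in electronic energy between the minima at the two ends of the path at ωB97M-V/def2-TZVP//B3LYP-D3(BJ)/def2-SVP in the gas phase. The geometry method gives a -27.8 kcal/mol reaction energy in electronic energy between the minima at the two ends of the path at B3LYP-D3(BJ)/def2-SVP in the gas phase. The two sides give a -43.7 kcal/mol reaction energy in electronic energy between the separate, relaxed molecules of the two sides at ωB97M-V/def2-TZVP//B3LYP-D3(BJ)/def2-SVP in the gas phase. The blind forecast of -48.0 kcal/mol for the reaction energy in electronic energy between the separate, relaxed molecules of the two sides at ωB97M-V/def2-TZVP//B3LYP-D3(BJ)/def2-SVP in the gas phase was 4.3 kcal/mol too low.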